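`Fc1cc(F)cc(/[CH:2]=[CH:1]\[O:6][CH2:5][CH:7]=[CH2:8])c1`

Start with what hangs on the reacting atoms. C2 carries one hydrogen and the aryl ring, a benzene ring with two fluorines, each meta to the point of attachment. C1, its partner in the carbon-carbon double bond, carries one hydrogen and the ether oxygen O6. On the other side of O6 sits an allyl group: the methylene C5, then C7, then the terminal methylene C8, with the double bond between C7 and C8. Drawn out, the whole reaction is `Fc1cc(F)cc(/[CH:2]=[CH:1]\[O:6][CH2:5][CH:7]=[CH2:8])c1>>Fc1cc(F)cc([C@@H:2]([CH2:8][CH:7]=[CH2:5])[CH:1]=[O:6])c1`.

So this is an allyl vinyl ether going through a Claisen rearrangement: one molecule in, one molecule out, nothing added and nothing lost. Follow the chain of atoms: C2, C1, O6, C5, C7, C8. Its two end carbons are the two that meet. C2-C8 forms, and O6-C5 breaks. The double bonds move along the chain: C1-O6 rises to a double bond, C5-C7 rises to a double bond, C2-C1 drops to a single bond, and C7-C8 drops to a single bond. O6 ends up as the oxygen of an aldehyde, with C1 as the aldehyde carbon. The allyl group stays an allyl group, but it now hangs on carbon through C8, and C5 is its terminal methylene. No bond of the aryl ring changes as drawn. In the product C2 holds four different groups, namely hydrogen, the aryl ring, the aldehyde carbon C1 and the methylene C8, so it is a stereocentre, and the drawing shows one configuration.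

At the saddle point the reacting atoms form a ring of six atoms, a chair. What I want to know next is how high this step stands.

Each number in a solvent rests on single points at the gas-phase geometries, in electronic energy at B3LYP-D3(BJ)/def2-SVP, and is set against the gas phase; the barrier is counted from the minimum at the reactant end of the path; up to 0.5 kcal/mol counts as about the same. The calculation gives the rearrangement a barrier of 25.5 kcal/mol in the gas phase. In acetonitrile the conductor-like model lowers the barrier by 0.5 kcal/mol and SMD lowers it by 0.1 kcal/mol: both count as about the same as in the gas phase. In toluene the conductor-like model lowers the barrier by 0.2 kcal/mol and SMD raises it by 0.1 kcal/mol: both count as about the same as in the gas phase. Acetonitrile and toluene leave the barrier about where the other does, 0.3 kcal/mol apart, both in the conductor-like model. The charges are IAO charges. The labelled atoms are C1, C2, O6, C5, C7 and C8 of the chain as drawn, and at them C2-C8 forms, O6-C5 breaks, C1-O6 and C5-C7 rise to double bonds, and C2-C1 and C7-C8 drop to single bonds. At the transition state the labelled atoms bear 0.19 e more charge, signs aside, than at the reactant end of the path. Take 100 steps computed alike whose labelled atoms bear over 0.10 e more charge, signs aside, at the transition state: acetonitrile in the conductor-like model lowers the barrier in 64 of them, leaves it about the same in 21 and raises it in 15; this step is among the 21 with about the same barrier; in SMD acetonitrile leaves this step's barrier about the same.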